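Start with what sits on the reacting atoms in `O=[C:3]=[C:4](F)F.CC(C)(C)C[C:6]#[CH:5]>>CC(C)(C)C[C:6]1=[CH:5][C:4](F)(F)[C:3]1=O`. C4 carries two fluorines, and C3 carries a doubly bonded oxygen and is doubly bonded to C4. C5 carries one hydrogen, C6 carries a methylene group bearing a tert-butyl group, and these two carbons are triply bonded.

As drawn, from left to right, this step is a [2+2] cycloaddition of a ketene with an alkyne to a cyclobutenone.

Partner A is `O=[C:3]=[C:4](F)F`, which bears C3 and C4, and partner B is `[CH:5]#[C:6]CC(C)(C)C`, which bears C5 and C6. Two bonds form, C4-C5 and C3-C6. C4-C3 drops to a single bond and C6-C5 drops to a double bond. The product is a four-membered ring with a ketone group and one carbon-carbon double bond.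

With fluorines on one carbon of partner A and oxygen on the other, do the two new bonds develop evenly, or is one further on at the transition state? The optimised saddle point has C4-C5 at 2.70 Å and C3-C6 at 1.90 Å at the transition state. The product has C4-C5 measuring 1.51 Å at the product end of the path and C3-C6 measuring 1.50 Å.

How far has each bond come? Here, by bond order is meant the Wiberg bond order in the IAO basis, at B3LYP-D3(BJ)/def2-SVP. The saddle point has C4-C5 with a bond order of 0.11 at the transition state and C3-C6 with a bond order of 0.38. Among the bonds already present, it has C4-C3 with a bond order of 1.45 and C6-C5 with a bond order of 2.41. C4-C5 stands at 11% of its change in bond order, and C3-C6 stands at 37% of its change in bond order. As for the sequence, along the path C4-C5 lags behind C3-C6.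

Where on the path does this point lie? The two forming bonds have made 24% of their change in bond order on average at the transition state, and the saddle point is early.

What motion carries the system across? The saddle point has a single imaginary frequency of 279i cm-1, and in that motion C3-C6 makes up 97% of the stretching of the two forming bonds in the imaginary mode. Overall, the path runs in one stage.

Which way do electrons pass between the partners? The gap from the HOMO of partner B to the LUMO of partner A at B3LYP-D3(BJ)/def2-SVP, 4.5 eV, is smaller than the gap from the HOMO of partner A to the LUMO of partner B at B3LYP-D3(BJ)/def2-SVP, 7.5 eV.

Now the energies. In what follows, unless something else is named, barriers are counted from the complex of the two partners and given in electronic energy, in the gas phase, at ωB97M-V/def2-TZVP//B3LYP-D3(BJ)/def2-SVP.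

What does it cost to bend each partner into shape? The electronic distortion energy of partner A at B3LYP-D3(BJ)/def2-SVP in the gas phase, 16.8 kcal/mol, is larger than that of partner B, 3.4 kcal/mol. Between the bent partners, the calculation finds an electronic interaction energy of -16.6 kcal/mol between the two distorted partners at the transition state at B3LYP-D3(BJ)/def2-SVP in the gas phase.

How high is the climb from the complex? The computed answer is an 11.6 kcal/mol barrier at ωB97M-V/def2-TZVP//B3LYP-D3(BJ)/def2-SVP in the gas phase, in electronic energy, above the complex of the two partners.

Where does the step end? The cyclobutenone lies at the close of the path, with a -67.6 kcal/mol reaction energy at ωB97M-V/def2-TZVP//B3LYP-D3(BJ)/def2-SVP in the gas phase, in electronic energy, between the minima at the two ends of the path.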